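`C[N:6]1C[C@@H:2]1C`

N6 of the reactant carries a methyl group, and the ring atom C2 carries a second methyl group and the hydrogen H2, as drawn in `C[N:6]1C[C@@H:2]1C>>C[NH+:6]1C[C-:2]1C`. In this step a hydrogen-nitrogen bond forms and a carbon-hydrogen bond breaks; the steps of its class, steps that start from one molecule, taken from two public data sets and computed anew, all share this pattern of bonds between the same elements. Of a structure only the changing bonds, and which of them have an atom in common, decide on membership; 9 non-hydrogen atoms is the largest member's size. The reactant `C[C@H:2]1C[N:6]1C` is a neutral three-membered ring made of one nitrogen and two carbons. N6 is the ring nitrogen and bears no hydrogen: its three bonds go to the methyl group, to the ring methylene carbon and to C2. C2 is a stereocentre as drawn, with four different partners: N6, the ring methylene carbon, its methyl group and H2. The two reacting atoms are directly bonded neighbours in the ring. In the step, H2 is handed from C2 to N6: C2-H2 breaks and N6-H2 forms. The product `C[C-:2]1C[NH+:6]1C` is new in two respects: N6 now bears the former H2 and a formal positive charge, and C2 now bears a formal negative charge. Overall the product is neutral. B3LYP-D3(BJ)/def2-SVP, gas phase, for energies, geometries and harmonic frequencies alike; in this class one molecule passes through the saddle point, and both barriers count from the minimum at the reactant end of the path. Vibrations keep half a quantum each even at absolute zero: the zero-point energy; its change on the way to the saddle point goes into the barrier. This step has an electronic barrier of 77.4 kcal/mol; with zero-point energy it stands at 73.9 kcal/mol: a correction of -3.5 kcal/mol. 197 steps of the class are counted: their median correction is -3.7 kcal/mol, and four of five run from -4.3 kcal/mol to -3.2 kcal/mol; this step's correction lies inside that range. With 3.7 kcal/mol taken off, the electronic barrier met the barrier with zero-point energy within 0.6 kcal/mol in at least four of five counted steps; the same serves for a further step of the class. Tried on this step: 77.4 kcal/mol with 3.7 kcal/mol taken off comes to 73.7 kcal/mol; the calculation gives 73.9 kcal/mol: 0.2 kcal/mol off, inside the margin.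

How often such an estimate holds was counted on some computed cases of the class; for further cases it may hold less often.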